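Which bonds have to be made and broken in `O=[N+]([O-])[C:4](/[CH:5]=[CH:9]\[CH:6]=[CH2:3])=[C:8]=[O:2]>>O=[N+]([O-])[C:4]1=[CH:5][CH:9]=[CH:6][CH2:3][C:8]1=[O:2]`?

The step drawn here, read from left to right, is a six-electron ring closure of a dienylketene to a cyclohexa-2,4-dienone. C8-C3 has to be made, and no bond is broken outright. Take the reactant `[CH2:3]=[CH:6]/[CH:9]=[CH:5]\[C:4](=[C:8]=[O:2])[N+](=O)[O-]` along its carbon chain. C8 is the ketene carbon: it has a double bond to O2, a double bond to C4, and no hydrogen. C4 bears the nitro group, with its positive nitrogen and its negative oxygen, and has a single bond to C5. C5 and C9 each carry one hydrogen and share a double bond, drawn cis, with C4 and C6 on the same side of it. C9 is joined to C6 by a single bond. C6 carries one hydrogen and has a double bond to C3, the methylene end of the chain, which carries two hydrogens. The chain runs C8, C4, C5, C9, C6, C3, so joining its two ends closes a ring of six carbons. C8-C3 forms between the ketene carbon and the methylene end. C8-C4, C5-C9 and C6-C3 each drop to a single bond. C4-C5 and C9-C6 each rise to a double bond. No hydrogen changes its carbon. The product `[O:2]=[C:8]1[CH2:3][CH:6]=[CH:9][CH:5]=[C:4]1[N+](=O)[O-]` is a six-membered ring in which C8 is a ring ketone carbon bearing O2, C3 is a ring methylene, and C4 bears the nitro group.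

On geometries from B3LYP-D3(BJ)/def2-SVP throughout: electronic energies in the gas phase, with barriers from the reactant at its lowest located minimum. At B3LYP-D3(BJ)/def2-SVP this step's barrier is 8.9 kcal/mol, at B3LYP-D3(BJ)/def2-TZVP 9.8 kcal/mol: a move by +0.9 kcal/mol. The class's own record, 63 steps computed alike: a median move of +1.3 kcal/mol, eight of ten from +0.9 kcal/mol to +1.7 kcal/mol: this step lies at the lower edge of that span. In eight of ten or more of these steps the class's median, added to the barrier at B3LYP-D3(BJ)/def2-SVP, gave the barrier at B3LYP-D3(BJ)/def2-TZVP to within 0.4 kcal/mol: on a next step of the class computed alike allow for that much. This step's own sum, 10.2 kcal/mol, misses its barrier at B3LYP-D3(BJ)/def2-TZVP by 0.4 kcal/mol: within the allowance.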